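Let us start with what is drawn. The reactant is `C[C:3](=[CH:6]/N)/[C:7](C)=[N:4]/N`, an open chain of four reacting atoms. C6 is a carbon with one hydrogen and an amino group, and it is doubly bonded to C3. C3 carries a methyl group and is singly bonded to C7. C7 carries the other methyl group and is doubly bonded to N4, and N4 bears an amino group of its own. The product is `C[C:3]1=[C:7](C)[N:4](N)[C@@H:6]1N`, a four-membered ring. To get there, C6-N4 forms as the new ring bond. C3-C6 drops to a single bond, C7-C3 rises to a double bond, and C7-N4 drops to a single bond. At the transition state the reacting atoms form a ring of four atoms.

What would one say from the drawing alone? The forecaster reasoned that this is a thermal ring closure of a four-electron chain. It reasoned that with only one new bond the path should pass a single transition state. No intermediate and no shoulder was expected, so the bond changes should run as one continuous stage. The forecaster judged that the small-ring product with its endocyclic double bond and two adjacent nitrogen atoms (N4 and its exocyclic amino nitrogen) should lie clearly above the open chain. From that it inferred that the transition state would come late. The barrier was expected to be high, since the forecaster thought that the closure pays both the intrinsic cost of such a ring closure and much of the cost of the small ring.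

Now we walk the path. A word on conventions before any number goes on the board: energies are given in electronic energy at B3LYP-D3(BJ)/def2-SVP in the gas phase, unless something else is named, and a barrier is counted from the minimum at the reactant end of the path. And by bond order is meant the Wiberg bond order in the IAO basis.

We look at the two chain ends, C6 and N4, and ask how they stand to each other where the bond changes begin: at 2% of the stretch of the path in which the bonds change the electronic energy at B3LYP-D3(BJ)/def2-SVP in the gas phase is 31.1 kcal/mol above the minimum at the reactant end of the path, with C6-N4 at 2.52 Å (bond order 0.12).

Where is the top? In the calculation, the transition state comes at 47% of the stretch of the path in which the bonds change. The climb to it is a barrier in electronic energy above the minimum at the reactant end of the path at B3LYP-D3(BJ)/def2-SVP in the gas phase that comes to 45.9 kcal/mol. On the same geometries we also have a barrier in electronic energy above the minimum at the reactant end of the path at ωB97M-V/def2-TZVP//B3LYP-D3(BJ)/def2-SVP in the gas phase that comes to 46.2 kcal/mol. As to the height, the blind forecast of 40.0 kcal/mol for the barrier in electronic energy above the minimum at the reactant end of the path at B3LYP-D3(BJ)/def2-SVP in the gas phase lies 5.9 kcal/mol under the calculated value.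

Next, the place of that top among the bond changes. The blind forecast that the transition state would be late does not hold: judged by how far the bond changes have come, the transition state is central.

Past the top we keep our eyes on the same pair of atoms and go to the product end of the stretch, where at 98% of the stretch of the path in which the bonds change the electronic energy at B3LYP-D3(BJ)/def2-SVP in the gas phase is 32.1 kcal/mol above the minimum at the reactant end of the path, with C6-N4 at 1.62 Å (bond order 0.82).

One question is left, how the four bond changes are spread over the path, and here the blind forecast that the path would run in one stage holds: along the path the bonds change in one stage.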